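`OC[C:8]([CH2:3][O:7][CH:2]=[CH2:1])=[CH2:6]>>OC[C:8](=[CH2:3])[CH2:6][CH2:1][CH:2]=[O:7]`

`FC(F)(F)O[C:8]([CH2:3][O:7][CH:2]=[CH2:1])=[CH2:6]>>FC(F)(F)O[C:8](=[CH2:3])[CH2:6][CH2:1][CH:2]=[O:7]`

The pair shown is made of two reactions of a single class: from left to right as drawn, a Claisen-type [3,3]-sigmatropic rearrangement of an allyl vinyl or allyl aryl ether, sulfide or amine each time.

The single change between the two structures is the group on C8: a hydroxymethyl group in the hydroxymethyl member, a trifluoromethoxy group in the trifluoromethoxy member. On the left-hand side, each member is an open-chain ether: the vinyl unit of C1 and C2 is attached through C2 to O7, O7 is bonded to the methylene carbon C3, and C3 is bonded to C8, which carries the terminal methylene C6 by a double bond. On the right-hand side, each member is an open-chain aldehyde: C2 is the aldehyde carbon, C1 and C6 form the chain from C2 to C8, and C8 carries C3 as its terminal methylene. In both members, C1-C6 is the new bond, and O7-C3 is lost. C2-O7 rises to a double bond, and C3-C8 rises to a double bond. C1-C2 drops to a single bond, and C8-C6 drops to a single bond. On each side the group stands on C8, itself an atom with changing bonds, and C8 is next to C3 and C6, the atoms of the broken bond and the new bond.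

The reaction energies compared are electronic ones, for the gas phase; lower means further towards the negative; at 1.0 kcal/mol or less apart, two reaction energies are too close to call; both reaction energies are defined alike: the difference between the reactant and the product, each at its lowest located minimum, with the left-hand side subtracted; the four numbers rest on the structures optimised at B3LYP-D3(BJ)/def2-SVP.

At B3LYP/def2-SVP the reaction energy of the hydroxymethyl member is -18.5 kcal/mol and that of the trifluoromethoxy member -18.4 kcal/mol; neither is named as the lower, since 0.1 kcal/mol is too close to call.

Taken at B3LYP-D3(BJ)/def2-SVP, the reaction energy is -20.1 kcal/mol in the hydroxymethyl member's case and -18.9 kcal/mol in the trifluoromethoxy member's; the difference comes to 1.2 kcal/mol, and the lower value belongs to the hydroxymethyl member.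

The difference, the trifluoromethoxy member's reaction energy less the hydroxymethyl member's, is what a formal exchange would cost or give: the trifluoromethoxy member's reaction forwards together with the hydroxymethyl member's backwards.

The hydroxymethyl member's reaction energy shifts by -1.6 kcal/mol between B3LYP/def2-SVP and B3LYP-D3(BJ)/def2-SVP; the trifluoromethoxy member's shifts by -0.5 kcal/mol; the difference was +0.1 kcal/mol and becomes +1.2 kcal/mol: a change of 1.1 kcal/mol.

For this class the count runs over 1,479 pairs, which draw on 1,517 reactions: a pair's difference changes by a median of 0.7 kcal/mol, against 1.5 kcal/mol for a reaction energy alone, both as sizes; in eight pairs out of ten the change is 1.5 kcal/mol or less; a lower member can be named at B3LYP/def2-SVP in 1,088 pairs: at B3LYP-D3(BJ)/def2-SVP the same member is lower in 931, the other in 5, and the call is too close in 152; this pair was itself counted.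

For a pair of the class that was not counted, carry the difference at B3LYP/def2-SVP over unchanged; eight times out of ten the difference at B3LYP-D3(BJ)/def2-SVP lies within 1.5 kcal/mol of that; in 931 of the 1,088 ranked pairs the lower member stays the same; single reaction energies are shifted at least twice as much, 1.5 kcal/mol against 0.7 kcal/mol in the median; the 1.5 kcal/mol reflects how the differences scatter, not how accurate either level is.

Carried over unchanged, this pair's difference would be off by 1.1 kcal/mol, within the 1.5 kcal/mol allowed; the call is too close at B3LYP/def2-SVP; at B3LYP-D3(BJ)/def2-SVP the lower reaction energy belongs to the hydroxymethyl member.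

How often such an estimate holds was counted on some computed cases of the class; for further cases it may hold less often.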